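`C[N:8]=[CH2:3].C[C:9](C)=[CH:1]O`

The ring of four atoms in which the bonds change at the saddle point is N8, C3, C9 and C1, and these atoms stand in the two molecules of `C[N:8]=[CH2:3].C[C:9](C)=[CH:1]O>>C[N:8]1[CH2:3][C:9](C)(C)[CH:1]1O`. A carbon-carbon bond forms, a carbon-nitrogen bond forms, a carbon-carbon double bond becomes a single bond and a carbon-nitrogen double bond becomes a single bond: this pattern the step shares with the other members of its class, steps that start from two molecules, all from a public data set, all recomputed at one level. Membership goes by the changing bonds and by which of them share an atom, not by what else the molecules bear; the largest member has 10 non-hydrogen atoms. One molecule, `[CH2:3]=[N:8]C`, is an imine: its double bond C3-N8 joins a methylene end, C3 with two hydrogens, to N8, which bears a methyl group. The other, `C[C:9](C)=[CH:1]O`, is an enol: its double bond C9-C1 joins C9, which bears two methyl groups, to C1, which bears one hydrogen and a hydroxyl group. The two molecules are linked at both ends of these double bonds. The methylene end C3 takes the carbon with the two methyl groups as its partner, and C3-C9 forms. The nitrogen N8 takes the carbon with the hydroxyl group as its partner, and N8-C1 forms. C9-C1 drops to a single bond, and C3-N8 drops to a single bond. The product `C[N:8]1[CH2:3][C:9](C)(C)[CH:1]1O` holds a new saturated ring: C3 bears its two hydrogens, C9 its two methyl groups, C1 its hydrogen and hydroxyl group, and N8 its methyl group, now with three single bonds to carbon. Both barriers count from the separated molecules, at B3LYP-D3(BJ)/def2-SVP, with geometries and harmonic frequencies of that level, as ideal gases at 298.15 K and 1 atm each; in this class two molecules meet at the saddle point. A free energy of activation holds more than the electronic barrier: the changes in zero-point energy and thermal enthalpy, and the entropy change times minus the temperature. This step has an electronic barrier of 55.0 kcal/mol; in free energy it stands at 68.3 kcal/mol: a correction of +13.3 kcal/mol. The entropy term alone comes to +13.4 kcal/mol: at the saddle point two molecules move as one unit, and free motion has turned into vibration. 82 steps of the class are counted: their median correction is +13.4 kcal/mol, and four of five run from +12.1 kcal/mol to +14.4 kcal/mol; this step's correction lies inside that range. For a further step of the class: its electronic barrier plus 13.4 kcal/mol, margin 1.3 kcal/mol: enough in at least four of five counted steps. Here: 68.4 kcal/mol by the sum, 68.3 kcal/mol by the calculation: 0.1 kcal/mol apart, inside the margin.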